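Reading the drawing `C[S:8][O:9][C:2]1([C:1]#[C:6]C2OCCO2)CCC1>>C[S@@:8](=[O:9])[C:6](C1OCCO1)=[C:1]=[C:2]1CCC1`, start with the reacting atoms: S8 carries a methyl group and is joined to O9, and O9 sits on C2, a member of a cyclobutane ring. C2 also carries the alkyne, C1 and C6, and C6 bears a dioxolane ring through that ring's acetal carbon, the one between its two oxygens. The step drawn here, read from left to right, is a [2,3]-sigmatropic rearrangement of a propargylic sulfenate to an allenyl sulfoxide. Two bonds of the skeleton are at stake: C6-S8 forms, joining the sulfur to the alkyne carbon that bears the dioxolane ring, and C2-O9 breaks, taking the oxygen off the cyclobutane ring. What is new in the product is a sulfoxide and an allene. O9-S8 rises to a double bond, and S8 now bears the methyl group, O9 and C6. C6-C1, drawn triple on the left, is drawn double on the right, and C1-C2 rises to a double bond, which makes C2 the end of the allene. On geometries from B3LYP-D3(BJ)/def2-SVP throughout: electronic energies in the gas phase, with barriers from the reactant at its lowest located minimum. This step's barrier reads 21.1 kcal/mol at B3LYP/def2-SVP and 19.9 kcal/mol at B3LYP-D3(BJ)/def2-SVP, a move by -1.2 kcal/mol. In its class 138 steps are computed alike, median move -2.6 kcal/mol; eight of ten moves range from -3.9 kcal/mol to -0.5 kcal/mol: this step lies inside that span. In eight of ten or more of these steps the class's median, added to the barrier at B3LYP/def2-SVP, gave the barrier at B3LYP-D3(BJ)/def2-SVP to within 2.1 kcal/mol: on a next step of the class computed alike allow for that much. Taken as it is, this step's barrier at B3LYP/def2-SVP misses the one at B3LYP-D3(BJ)/def2-SVP by 1.2 kcal/mol; with the median added it reads 18.5 kcal/mol and misses by 1.4 kcal/mol: within the allowance; for this one step adding the median widens the miss. None of the 138 steps counted is this step.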